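The bonds to make and break can be read straight off the drawing: `[H]/N=[C:1](\[C:5](C)=[C:4](C)C)[NH:6]C>>[H]/N=[C:1]1\[C-:5](C)[C:4](C)(C)[N@H+:6]1C`. N6-C4 is the one new bond, and it lands on C4, the carbon that carries two methyl groups. C5-C4 drops to a single bond. No bond breaks outright. C1-C5 and N6-C1 are drawn single on both sides of the arrow, and C1 keeps its double bond to the unlabelled nitrogen. N6 keeps its hydrogen and its methyl group, and C5 keeps its methyl group. The drawn product is a ring of four atoms, N6, C1, C5 and C4, with a positive charge on N6 and a negative charge on C5.

What I want to know before planning around a closure like this is plain. How high is the barrier? How far does that number differ from one level to the next? And what does the reaction energy look like at each level?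

The saddle point and the minima on both sides were optimised at B3LYP-D3(BJ)/def2-SVP in the gas phase. At the saddle point the reacting atoms form a ring of four atoms. Every other level is a single point on those geometries.

Throughout, energies are given in electronic energy at B3LYP-D3(BJ)/def2-SVP in the gas phase, unless something else is named, and a barrier is counted from the minimum at the reactant end of the path.

Take the differences between levels ahead of the figures themselves, starting with the dispersion term: at B3LYP-D3(BJ)/def2-SVP, in electronic energy, the D3(BJ) dispersion term moves the barrier, counted from the minimum at the reactant end of the path, by 0.3 kcal/mol, which counts as about the same. For the second single-point level, in electronic energy in the gas phase, the change from B3LYP-D3(BJ)/def2-SVP to ωB97M-V/def2-TZVP//B3LYP-D3(BJ)/def2-SVP raises the barrier, counted from the minimum at the reactant end of the path, by 1.3 kcal/mol.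

Now the barriers themselves, for the same saddle point. With the saddle point and the minima on both sides kept as optimised at B3LYP-D3(BJ)/def2-SVP, the barrier in electronic energy above the minimum at the reactant end of the path in the gas phase comes to 55.9 kcal/mol at B3LYP-D3(BJ)/def2-SVP, 56.2 kcal/mol at B3LYP/def2-SVP and 57.2 kcal/mol at ωB97M-V/def2-TZVP.

The other end of the path comes next, with the charged four-membered ring set against the open-chain reactant. For the reaction as drawn, the calculation arrives at a reaction energy of 43.2 kcal/mol in electronic energy between the minima at the two ends of the path at B3LYP-D3(BJ)/def2-SVP in the gas phase. Next in line stands a reaction energy of 43.7 kcal/mol in electronic energy between the minima at the two ends of the path at B3LYP/def2-SVP//B3LYP-D3(BJ)/def2-SVP in the gas phase. Last stands a reaction energy of 41.8 kcal/mol in electronic energy between the minima at the two ends of the path at ωB97M-V/def2-TZVP//B3LYP-D3(BJ)/def2-SVP in the gas phase.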